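Which bonds change in the step from `C[C@@H]1[N:1](C)[C@@H:8]1C#N` to `C[C@@H]1[NH+:1](C)[C-:8]1C#N`, and what barrier does the step carry? As drawn, N1 bears a methyl group and a lone pair, C8 bears a cyano group and the hydrogen H8, and the third ring atom, a carbon bonded to both, bears a second methyl group and a hydrogen. A class here gathers steps in which the same bonds change; in this step a hydrogen-nitrogen bond forms and a carbon-hydrogen bond breaks; its fellow members are steps that start from one molecule, from two public data sets, recomputed here. The sorting looks at the changing bonds and at which of them share an atom, at nothing beyond in the molecule; the members hold up to 9 non-hydrogen atoms. The reactant is an uncharged three-membered ring of one nitrogen and two carbons. Outside the ring, its one multiple bond is the triple bond of the cyano group, whose carbon is joined directly to C8. N1 and C8 are bonded to each other, and H8 passes between these two ring neighbours. Two bonds change: the C8-H8 bond breaks and the N1-H8 bond forms. In the product N1 has four bonds, to C8, to the third ring atom, to its methyl group and to the former H8, and carries a formal positive charge. C8 has three bonds, to N1, to the third ring atom and to the cyano carbon, and carries a formal negative charge. The two opposite formal charges stand on adjacent ring atoms of a molecule with no net charge. In this class one molecule passes through the saddle point; its barriers here are measured from the minimum at the reactant end of the path, at B3LYP-D3(BJ)/def2-SVP, gas phase, on that level's own geometries and harmonic frequencies. To the electronic barrier is added the change in zero-point energy, the energy that a molecule's vibrations keep even at absolute zero. The electronic barrier of this step, 74.0 kcal/mol, becomes 70.6 kcal/mol with zero-point energy: the correction amounts to -3.4 kcal/mol. 197 steps counted for the class: a median correction of -3.7 kcal/mol, four in five between -4.3 kcal/mol and -3.2 kcal/mol; this step's correction lies inside that range. For a further step of the class: its electronic barrier less 3.7 kcal/mol, margin 0.6 kcal/mol: enough in at least four of five counted steps. Applied here the rule yields 70.3 kcal/mol, the calculation 70.6 kcal/mol; that leaves 0.3 kcal/mol, which is inside the margin.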